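The first thought on seeing these two structures goes to the acetyl group, which sits on a different oxygen on each side: `C[C:1](=O)[O:6]/[C:7](C)=[C:2](/C1CC1)[C:9](C(F)(F)F)=[O:5]>>C[C:1](=O)[O:5]/[C:9](C(F)(F)F)=[C:2](/C1CC1)[C:7](C)=[O:6]`.

As drawn, from left to right, this step is a 1,5-shift of an acyl group between the two oxygens of an enol ester of a 1,3-dicarbonyl compound.

The forecaster reasoned that C1 would pass from the enol oxygen O6 to the ketone oxygen O5 through a roughly tetrahedral arrangement. It reasoned that the shift would call for no charge separation, so it expected one concerted, fairly synchronous transition state.

How high should the barrier be? The forecaster reasoned that the trifluoromethyl group on C9 would pull electron density from the carbonyl at O5. It expected O5 to be a poorer nucleophile toward C1, and it expected that to raise the forward barrier. The forecaster thought that the methyl group on C7 would make O6 a somewhat better leaving oxygen (a mistake, since this weak donor makes O6 a poorer one), and that it would also stabilize the starting ester. The cyclopropyl group on C2 should be a spectator.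

Where should the transition state stand, and what should its two key bonds look like? The forecaster reasoned that the forward direction would run slightly uphill, with the acetyl group ending on the oxygen beside the trifluoromethyl group. It concluded that the transition state would be central. The forecaster expected O5-C1 and O6-C1 to be long and of similar length there, with the forming bond marginally the longer.

What do the optimised structures give for these two bonds? The bond that must break begins with O6-C1 at 1.38 Å at the reactant end of the path. At the saddle point the calculation has O6-C1 at 1.76 Å at the transition state. The forecast of 1.90 Å for O6-C1 came out 0.14 Å too long, which counts as a hit.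

On the other side of C1, the saddle point has O5-C1 at 1.75 Å. The forecast of 1.95 Å for O5-C1 came out 0.20 Å too long. The new bond ends with O5-C1 at 1.40 Å at the product end of the path. O5-C1 at the transition state, 1.75 Å, and O6-C1, 1.76 Å, are about the same.

How far have the bonds come at the saddle point? The charges are IAO charges and the bond orders are of Wiberg's kind, in the IAO basis, at B3LYP-D3(BJ)/def2-SVP. Round C1 the transition state has O5-C1 with a bond order of 0.45 at the transition state and O6-C1 with a bond order of 0.45. On the side of O5, the chain shows O5-C9 with a bond order of 1.40 and C9-C2 with a bond order of 1.39. On the side of O6 stand C2-C7 with a bond order of 1.27 and C7-O6 with a bond order of 1.44. O5-C1 has covered 47% of the way to its product bond order, and O6-C1 has covered 55% of the way to its product bond order. On average the two forming and breaking bonds stand at 51% of their change in bond order. The blind forecast that the transition state would be central holds: the transition state is central.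

How many stages does the path take? The path runs in one stage.

What remains is the energy. What follows is free energy (low modes after Grimme, 1 M) at ωB97M-V/def2-TZVP on geometries from B3LYP-D3(BJ)/def2-SVP in the gas phase wherever nothing else is named, with each barrier counted from the reactant at its lowest located minimum. Between the two sides the calculation has a reaction energy of 0.7 kcal/mol in free energy (low modes after Grimme, 1 M) between the separate, relaxed molecules of the two sides at ωB97M-V/def2-TZVP//B3LYP-D3(BJ)/def2-SVP in the gas phase.

Does a continuum medium move the climb? Going from the gas phase to the SMD (solvation model based on density) continuum model of acetonitrile at B3LYP-D3(BJ)/def2-SVP, in electronic energy, moves the barrier, counted from the reactant at its lowest located minimum, by 0.2 kcal/mol, which counts as about the same. Going from the gas phase to the SMD (solvation model based on density) continuum model of toluene at B3LYP-D3(BJ)/def2-SVP, in electronic energy, moves the barrier, counted from the reactant at its lowest located minimum, by 0.2 kcal/mol, which counts as about the same.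

The height of the climb itself comes next. On the geometries optimised at B3LYP-D3(BJ)/def2-SVP, the saddle point's and those of the minima on both sides, the barrier in free energy (low modes after Grimme, 1 M) above the reactant at its lowest located minimum in the gas phase comes to 13.5 kcal/mol at B3LYP-D3(BJ)/def2-SVP, 17.9 kcal/mol at M06-2X/6-311+G(d,p), 16.4 kcal/mol at ωB97X-D/def2-SVP, 16.7 kcal/mol at ωB97X-D/def2-TZVP and 16.0 kcal/mol at ωB97M-V/def2-TZVP. The blind forecast of 29.0 kcal/mol for the barrier in free energy (low modes after Grimme, 1 M) above the reactant at its lowest located minimum at ωB97M-V/def2-TZVP//B3LYP-D3(BJ)/def2-SVP in the gas phase came out 13.0 kcal/mol too high.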